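The opening glance at `COC(=O)C[N+:7](=[CH2:9])[O-:1].C/[CH:3]=[CH:2]\C(F)(F)F>>COC(=O)C[N:7]1[CH2:9][C@@H:2](C(F)(F)F)[C@@H:3](C)[O:1]1` falls on the two bonds that must form, C9-C2 and O1-C3. As drawn, from left to right, this step is a 1,3-dipolar cycloaddition of a nitrone to an alkene. Partner A is `[CH2:9]=[N+:7]([O-:1])CC(=O)OC`, which bears O1, N7 and C9, and partner B is `C/[CH:3]=[CH:2]\C(F)(F)F`, which bears C2 and C3. In partner A, N7 carries a formal positive charge and O1 a formal negative charge; N7 is double-bonded to the methylene carbon C9 and also holds O1 and a carbon chain ending in a methyl ester group. In partner B, C2 and C3 share a double bond with cis substituents: C2 bears the trifluoromethyl group and C3 the methyl group. On the product side the five atoms N7, C9, C2, C3 and O1 form one ring, in which N7 stays bonded to O1 and still holds the ester chain. C9-N7 drops to a single bond, and C2-C3 drops to a single bond as well.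

The forecaster reasoned from polarity. It mistook the nitrone carbon C9 for the nucleophilic end of partner A; in a nitrone that end is the oxygen. It argued that the trifluoromethyl group would make C2 the more electrophilic carbon of partner B. The forecaster expected C9 to attack C2 and O1 to bond to C3. It inferred that C9-C2 would be somewhat further advanced than O1-C3 at the transition state. The forecaster pictured both new bonds as still long, with the carbon-carbon bond the shorter of the two. The transition state should therefore be early. The forecaster thought that an internal alkene would raise the barrier.

How does the computed path run? The path has a single stage. Its saddle point is the endo transition state, and the reacting atoms form a ring of five atoms there. The optimised structure has C9-C2 at 2.23 Å at the transition state. The forecast of 2.20 Å for C9-C2 is 0.03 Å shorter than the calculated value and counts as a hit. On the oxygen side the saddle point carries O1-C3 at 2.07 Å. The forecast of 2.30 Å for O1-C3 is 0.23 Å longer than the calculated value. The guess that the carbon-carbon bond would be the shorter of the two new bonds does not hold. The finished ring has C9-C2 at 1.55 Å at the product end of the path and O1-C3 at 1.45 Å.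

With the geometry in hand, the energy of the step is the next question. Here the level is B3LYP-D3(BJ)/def2-TZVP//B3LYP-D3(BJ)/def2-SVP in the gas phase, energies are told in electronic energy and a barrier is measured from the separated molecules, save where something else is named. Deforming each partner to its saddle-point geometry costs energy: the electronic distortion energy of partner A at B3LYP-D3(BJ)/def2-SVP in the gas phase, 12.8 kcal/mol, is larger than that of partner B, 9.5 kcal/mol. Against that cost stands an electronic interaction energy of -21.4 kcal/mol between the two distorted partners at the transition state at B3LYP-D3(BJ)/def2-SVP in the gas phase. Partner A offers the HOMO of partner A at -6.1 eV at B3LYP-D3(BJ)/def2-SVP and the LUMO of partner A at -0.7 eV at B3LYP-D3(BJ)/def2-SVP. Partner B offers the HOMO of partner B at -7.8 eV at B3LYP-D3(BJ)/def2-SVP and the LUMO of partner B at -0.7 eV at B3LYP-D3(BJ)/def2-SVP. Among the frontier orbitals of the separated partners, the gap from the HOMO of partner A to the LUMO of partner B at B3LYP-D3(BJ)/def2-SVP, 5.4 eV, is smaller than the gap from the HOMO of partner B to the LUMO of partner A at B3LYP-D3(BJ)/def2-SVP, 7.1 eV. What remains is the height of the saddle point itself. Level after level on the same structures (the saddle point and the minima on both sides, from B3LYP-D3(BJ)/def2-SVP), the barrier in electronic energy above the separated molecules in the gas phase reads 2.5 kcal/mol at M06-2X/6-31G(d), 7.9 kcal/mol at ωB97M-V/def2-TZVP and 8.0 kcal/mol at B3LYP-D3(BJ)/def2-TZVP. The blind forecast of 18.5 kcal/mol for the barrier in electronic energy above the separated molecules at B3LYP-D3(BJ)/def2-TZVP//B3LYP-D3(BJ)/def2-SVP in the gas phase lies 10.5 kcal/mol over the calculated value. The step as a whole comes to a -28.8 kcal/mol reaction energy in electronic energy between the separate, relaxed molecules of the two sides at B3LYP-D3(BJ)/def2-TZVP//B3LYP-D3(BJ)/def2-SVP in the gas phase.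

The last question concerns the bonding at the saddle point. The charges are IAO charges and the bond orders are of Wiberg's kind, in the IAO basis, at B3LYP-D3(BJ)/def2-SVP. The bond order of C9-C2 at the transition state, 0.35, and that of O1-C3, 0.36, are about the same. Within the partners, the drawn bonds that change carry a C9-N7 bond order of 1.40 at the transition state and a C2-C3 bond order of 1.47; N7-O1, drawn as a single bond on both sides, has a bond order of 1.20 at the transition state. Counted along the whole path, C9-C2 has made 37% of its change in bond order, and O1-C3 has made 38% of its change in bond order. The blind forecast that the transition state would be early holds: the transition state is early. On the same geometries the more reliable ωB97M-V/def2-TZVP gives this step a reaction energy of -40.1 kcal/mol.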